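In `C[C@@:6](C(=O)C(F)(F)F)([CH2:3][CH:5]=[CH2:9])[CH:2]=[CH2:8]` the quaternary carbon C6 carries four different groups: a methyl group, a trifluoroacetyl group, the vinyl group made of C2 and C8, and the allyl group that begins at the methylene carbon C3 and runs on through C5 to C9. The two alkene ends, C8 and C9, are both unsubstituted methylene carbons. The product is `C/[C:6](C(=O)C(F)(F)F)=[CH:2]\[CH2:8][CH2:9][CH:5]=[CH2:3]`. In the step, C9-C8 forms and C3-C6 breaks. C5-C3 rises to a double bond, and so does C6-C2, while C9-C5 drops to a single bond, as does C2-C8. In the product the new double bond at C6 stands next to the carbonyl group. At the transition state the reacting atoms form a ring of six atoms, in a boat shape, with the trifluoroacetyl carbonyl group s-cis to the forming C6-C2 double bond.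

What would one expect from these structures alone? The forecaster reasoned that six carbons rearranging through one cyclic saddle point should leave no room for an intermediate. It reasoned that the trifluoroacetyl group on C6 would stabilise allyl-type character at that end of the breaking bond, so that the breaking should run ahead of the making. The forecaster thought that the gain of a conjugated enone would pull the saddle point toward the reactant side, but that the six-centre geometry would still demand partial bonding at the new bond, and on balance it guessed a central position. For the height of the barrier, the forecaster argued that a boat should cost more than a chair, and that the acyl group would offset this cost only in part.

The path is now followed from the reactant end, and two conventions are needed for that. On the energies, unless something else is named, an energy here is an electronic energy at B3LYP-D3(BJ)/def2-SVP in the gas phase, and a barrier is counted from the minimum at the reactant end of the path. For the bonds, the bond orders are of Wiberg's kind, in the IAO basis and the charges are IAO charges.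

The place to look on the way up is the pair of sigma bonds at the two ends of the ring. 26% into the stretch of the path in which the bonds change, the electronic energy at B3LYP-D3(BJ)/def2-SVP in the gas phase stands at 25.0 kcal/mol above the minimum at the reactant end of the path; C9-C8 is 2.66 Å long (bond order 0.09), C3-C6 is 2.08 Å long (0.58). As to the sequence of these two bonds, the blind forecast that C3-C6 would change before C9-C8 along the path holds: along the path C9-C8 lags behind C3-C6.

The next question is how high the top of the path stands. The path's own summit corresponds to a barrier of 29.5 kcal/mol in electronic energy above the minimum at the reactant end of the path at B3LYP-D3(BJ)/def2-SVP in the gas phase. A single-point energy on the same geometries gives a barrier of 40.2 kcal/mol in electronic energy above the minimum at the reactant end of the path at ωB97M-V/def2-TZVP//B3LYP-D3(BJ)/def2-SVP in the gas phase. The blind forecast of 37.0 kcal/mol for the barrier in electronic energy above the minimum at the reactant end of the path at B3LYP-D3(BJ)/def2-SVP in the gas phase came out 7.5 kcal/mol too high. On where the saddle point sits among the bond changes, the blind forecast that the transition state would be central holds: judged by how far the bond changes have come, the transition state is central.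

What remains is the product end, where the same two distances are again the ones to read. 99% into the stretch of the path in which the bonds change, the electronic energy at B3LYP-D3(BJ)/def2-SVP in the gas phase stands at 7.8 kcal/mol above the minimum at the reactant end of the path; C9-C8 is 1.70 Å long (bond order 0.89), C3-C6 is 2.77 Å long (0.02). Concerning the form of the profile between the two ends, the blind forecast that the path would run in one stage holds: the path has a single stage.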